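I take the drawing as it stands: `CC(=O)[CH:3]=[N+:5]=[N-:6].CC(=O)N(C)C[C:1]#[CH:2]>>CC(=O)N(C)C[C:1]1=[CH:2][N:6]=[N:5][C@@H:3]1C(C)=O`. The forecaster reasoned that the acetyl group on C3 would pull electron density from the dipole carbon. It reasoned that this would make the dipole less ready to react. As drawn, from left to right, this step is a 1,3-dipolar cycloaddition of a diazo compound to an alkyne. Partner A is `CC(=O)[CH:3]=[N+:5]=[N-:6]`, which bears C3, N5 and N6, and partner B is `[CH:2]#[C:1]CN(C)C(C)=O`, which bears C1 and C2.

I read off the atoms. C3 carries one hydrogen and the acetyl group, and it is joined to N5. N6 is the terminal nitrogen. C1 carries a methylene that leads to an amide nitrogen. C2 is the terminal alkyne carbon and carries one hydrogen. Two bonds form: C3-C1 and N6-C2. C3-N5 drops to a single bond, and C1-C2 drops from a triple to a double bond. The product ring has five atoms: C1, C2, N6, N5 and C3. I commit to that reading and go back to the forecast.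

The forecaster judged the alkyne to be only weakly activated by the remote amide-bearing methylene on C1. It argued that joining C3 to the substituted carbon would cost something. It reasoned that this direction would run against the natural polarity of the two molecules. The forecaster concluded that all this would push the barrier up.

Next come the distances. The forecaster reasoned that the carbon end of the dipole would carry more of the frontier orbital amplitude. It thought that the terminal nitrogen would be a weaker bond-former. It expected C3-C1 to be the shorter distance at the transition state and N6-C2 the longer one. The forecaster pictured both distances beyond their final bond lengths and an alkyne close to linear. It concluded that the transition state would be central.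

I turn to the calculation and begin with the shape of the path. The path runs in one stage. I go to the transition state and take the carbon-carbon contact. The optimised structure has C3-C1 at 2.26 Å at the transition state. The forecast of 2.25 Å for C3-C1 came out 0.01 Å too short, which counts as a hit. Now the nitrogen-carbon contact. In the calculation the saddle point has N6-C2 at 2.18 Å. The forecast of 2.45 Å for N6-C2 came out 0.27 Å too long. Both contacts must still close. The finished ring has C3-C1 at 1.50 Å at the product end of the path and N6-C2 at 1.42 Å.

Lengths alone leave me short of the look of the transition state, so I count bonding. By bond order is meant the Wiberg bond order in the IAO basis, by charge the IAO charge, at B3LYP-D3(BJ)/def2-SVP. The two new bonds carry a C3-C1 bond order of 0.31 at the transition state and an N6-C2 bond order of 0.33. Around them I read a C3-N5 bond order of 1.25, a C1-C2 bond order of 2.51 and an N5-N6 bond order of 2.28. The balance between the new bonds comes out as a synchronicity of 0.96 at the transition state. The blind forecast that the transition state would be central does not hold: the transition state is early, and here the progress of the bonds gives the measure: the two forming bonds have made 30% of their change in bond order on average at the transition state.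

Now I need energies. Unless something else is named, barriers are counted from the complex of the two partners and given in free energy (harmonic, 1 M), in the gas phase, at ωB97M-V/def2-TZVP//B3LYP-D3(BJ)/def2-SVP. For the step as a whole I note a reaction energy that comes to -35.4 kcal/mol between the minima at the two ends of the path, in free energy (harmonic, 1 M) at ωB97M-V/def2-TZVP//B3LYP-D3(BJ)/def2-SVP in the gas phase. Which frontier pairing is the closer one? The gap from the HOMO of partner A to the LUMO of partner B at B3LYP-D3(BJ)/def2-SVP, 7.3 eV, is larger than the gap from the HOMO of partner B to the LUMO of partner A at B3LYP-D3(BJ)/def2-SVP, 4.6 eV. Next, what the bending costs. The electronic distortion energy of partner A at B3LYP-D3(BJ)/def2-SVP in the gas phase, 21.9 kcal/mol, is larger than that of partner B, 14.2 kcal/mol. Against that cost stands an electronic interaction energy of -25.6 kcal/mol between the two distorted partners at the transition state at B3LYP-D3(BJ)/def2-SVP in the gas phase. The 21.9 kcal/mol of electronic energy to distort partner A, the 14.2 kcal/mol of electronic energy to distort partner B and the electronic interaction energy of -25.6 kcal/mol between them add up to the barrier of 10.5 kcal/mol in electronic energy above the separated molecules at B3LYP-D3(BJ)/def2-SVP in the gas phase.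

One climb remains, the one the forecast named. The calculation lands on a 28.2 kcal/mol barrier above the complex of the two partners, in free energy (harmonic, 1 M) at ωB97M-V/def2-TZVP//B3LYP-D3(BJ)/def2-SVP in the gas phase. The blind forecast of 27.0 kcal/mol for the barrier in free energy (harmonic, 1 M) above the complex of the two partners at ωB97M-V/def2-TZVP//B3LYP-D3(BJ)/def2-SVP in the gas phase came out 1.2 kcal/mol too low, which counts as a hit.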